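How high is the barrier for this step, and how far does the number differ from one level of theory to the next?

Take the bonds that have to change in `COC[N+:8](=[CH2:9])[CH-:5][C:3]1=[C:4]([CH3:7])CCC1>>COC[N:8]([CH3:9])/[CH:5]=[C:3]1/CCC[C:4]1=[CH2:7]`: H7-C9 forms and H7-C7 breaks. Now read the two sides against each other. On the left, H7 belongs to the methyl carbon C7, which is attached to C4 of a ring of five carbons. C4 is double-bonded to C3, and C3 carries C5, which bears the formal negative charge. C5 is bonded to N8, which bears the formal positive charge, and N8 has a double bond to the methylene carbon C9. On the right, no formal charges remain: C9 is a methyl group on N8, and C7 is a methylene end on C4. In the drawing, C7-C4 rises to a double bond and C3-C5 rises to a double bond, while C4-C3 drops to a single bond and N8-C9 drops to a single bond. H7 moves from one end of the chain C7, C4, C3, C5, N8, C9 to the other. As drawn, from left to right, this step is a [1,6] shift of hydrogen from a methyl group, cis to the dipole on the far carbon of the vinyl group, to the methylene end of a vinyl azomethine ylide, giving an N-methyl-1-aminodiene.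

Two questions stand open. How high is the saddle point above the reactant? And what do other levels give for the same structures? The saddle point and the minima on both sides were optimised at B3LYP-D3(BJ)/def2-SVP, and each other level below is a single point on those geometries. The level is B3LYP-D3(BJ)/def2-SVP in the gas phase, the energies are given in electronic energy and a barrier is counted from the reactant at its lowest located minimum, unless something else is named. For the climb to the saddle point, the calculation arrives at a 4.9 kcal/mol barrier at B3LYP-D3(BJ)/def2-SVP in the gas phase, in electronic energy, above the reactant at its lowest located minimum.

The first single point gives a 6.0 kcal/mol barrier at B3LYP/def2-SVP//B3LYP-D3(BJ)/def2-SVP in the gas phase, in electronic energy, above the reactant at its lowest located minimum. A change of basis set brings a 5.1 kcal/mol barrier at B3LYP-D3(BJ)/6-31G(d)//B3LYP-D3(BJ)/def2-SVP in the gas phase, in electronic energy, above the reactant at its lowest located minimum. A different functional on the same basis set brings a 3.1 kcal/mol barrier at PBE0-D3(BJ)/def2-SVP//B3LYP-D3(BJ)/def2-SVP in the gas phase, in electronic energy, above the reactant at its lowest located minimum. The last single point, with a different functional and a different basis set, yields a 6.7 kcal/mol barrier at ωB97X-D/def2-TZVP//B3LYP-D3(BJ)/def2-SVP in the gas phase, in electronic energy, above the reactant at its lowest located minimum.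

What about the product, set against the reactant? The geometry's own level has a reaction energy of -21.9 kcal/mol at B3LYP-D3(BJ)/def2-SVP in the gas phase, in electronic energy, between the reactant and the product, each at its lowest located minimum. Beside it stands a reaction energy of -20.7 kcal/mol at B3LYP/def2-SVP//B3LYP-D3(BJ)/def2-SVP in the gas phase, in electronic energy, between the reactant and the product, each at its lowest located minimum. The change of basis set brings a reaction energy of -23.9 kcal/mol at B3LYP-D3(BJ)/6-31G(d)//B3LYP-D3(BJ)/def2-SVP in the gas phase, in electronic energy, between the reactant and the product, each at its lowest located minimum. The next single point yields a reaction energy of -21.8 kcal/mol at PBE0-D3(BJ)/def2-SVP//B3LYP-D3(BJ)/def2-SVP in the gas phase, in electronic energy, between the reactant and the product, each at its lowest located minimum. The last one yields a reaction energy of -25.6 kcal/mol at ωB97X-D/def2-TZVP//B3LYP-D3(BJ)/def2-SVP in the gas phase, in electronic energy, between the reactant and the product, each at its lowest located minimum.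

How far does each barrier lie from the value at the geometry's own level? Start with the dispersion term: at B3LYP-D3(BJ)/def2-SVP, in electronic energy, the D3(BJ) dispersion term lowers the barrier, counted from the reactant at its lowest located minimum, by 1.1 kcal/mol. Now the basis set: with B3LYP-D3(BJ)/def2-SVP as the reference, B3LYP-D3(BJ)/6-31G(d)//B3LYP-D3(BJ)/def2-SVP moves the barrier, counted from the reactant at its lowest located minimum, by no more than 0.2 kcal/mol, in electronic energy in the gas phase: the two values count as about the same. With B3LYP-D3(BJ)/def2-SVP as the reference, PBE0-D3(BJ)/def2-SVP//B3LYP-D3(BJ)/def2-SVP gives a barrier, counted from the reactant at its lowest located minimum, that is 1.8 kcal/mol lower, in electronic energy in the gas phase. With B3LYP-D3(BJ)/def2-SVP as the reference, ωB97X-D/def2-TZVP//B3LYP-D3(BJ)/def2-SVP gives a barrier, counted from the reactant at its lowest located minimum, that is 1.8 kcal/mol higher, in electronic energy in the gas phase.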